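A: On seeing `C=[C:2]([C:5](C)=O)[C:9](=O)[OH:7]`, the forecaster thought of a fragmentation through a ring of four atoms. The products are `CC(=O)O` and `C=C=C=O`.

B: Spell out the atoms for me.

A: C2 is the alkene carbon. It carries the acetyl carbon C5 and the carboxyl carbon C9. O7 is the hydroxyl oxygen on C9. In the drawn reaction C5-O7 forms, C5-C2 breaks and C9-O7 breaks. The ring is C2, C5, O7 and C9.

B: And the hydrogen on O7?

A: It is on O7 on both sides of the drawn reaction.

B: What did the forecaster make of the height of the barrier?

A: The forecaster reasoned that a ring of four atoms would be tight and poorly aligned. It reasoned that the product side should lie above the reactant, since it judged the cumulated ketene a much less stable partner than the conjugated acid. From both points the forecaster expected a high barrier. The forecaster thought that the carbonyl groups on C5 and C9 would help somewhat, but it expected the cost of the ring to remain.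

B: And the place of the saddle point on the path?

A: The forecaster argued from the same energy balance. It reasoned that an energy-consuming step should have a transition state that looks like the products. The forecaster expected C5-C2 to be stretched a long way toward breaking. It expected C9-O7 to be stretched too, but somewhat less than C5-C2.

B: Good. Now the geometry from the calculation. How long are the three bonds at the saddle point?

A: The calculation gives 1.59 Å for C5-O7 and 1.71 Å for C5-C2 and 2.10 Å for C9-O7 at the transition state. For reference, the starting minimum has C5-C2 measuring 1.52 Å at the reactant end of the path and C9-O7 measuring 1.36 Å.

B: Lengths are one gauge. What of the bond orders?

A: A word on definitions: bond orders are Wiberg bond orders in the IAO basis and charges are IAO charges, at B3LYP-D3(BJ)/def2-SVP. The calculation gives a C5-C2 bond order of 0.65 at the transition state and a C9-O7 bond order of 0.23. The new bond shows a C5-O7 bond order of 0.66.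

B: How far along is each bond, then?

A: According to the calculation, C9-O7 stands at 78% of its change in bond order. For the new bond, C5-O7 stands at 60% of its change in bond order. For the carbon-carbon bond, C5-C2 stands at 34% of its change in bond order.

B: And the average?

A: The calculation finds that on average the three forming and breaking bonds stand at 57% of their change in bond order. It also gives a synchronicity of 0.80 at the transition state.

B: Does the path have an intermediate?

A: By the calculation, the path runs in one stage. The saddle point has a single imaginary frequency of 440i cm-1.

B: Which bond moves in that mode?

A: In the calculated mode, of the stretching of the three forming and breaking bonds in the imaginary mode, C9-O7 makes up 53%.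

B: Do the charges on the ring atoms move?

A: The calculation gives O7 with a charge of -0.46 e at the reactant end of the path and then O7 with a charge of -0.56 e at the transition state. For the acetyl carbon it gives C5 with a charge of 0.36 e at the reactant end of the path and then C5 with a charge of 0.45 e at the transition state.

B: Now the energies. From where are they counted?

A: The convention is this: barriers are counted from the minimum at the reactant end of the path; unless something else is named they are given in electronic energy, in the gas phase, at ωB97M-V/def2-TZVP//B3LYP-D3(BJ)/def2-SVP. The calculation gives a barrier of 66.1 kcal/mol in electronic energy above the minimum at the reactant end of the path at ωB97M-V/def2-TZVP//B3LYP-D3(BJ)/def2-SVP in the gas phase.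

B: And the balance between the two ends?

A: The calculation gives a reaction energy of 32.9 kcal/mol in electronic energy between the minima at the two ends of the path at ωB97M-V/def2-TZVP//B3LYP-D3(BJ)/def2-SVP in the gas phase.

B: Does the barrier depend on the functional?

A: The calculation finds that on this one geometry the barrier in electronic energy above the minimum at the reactant end of the path in the gas phase comes to 64.8 kcal/mol at B3LYP-D3(BJ)/def2-SVP, 67.5 kcal/mol at M06-2X/def2-TZVP and 66.1 kcal/mol at ωB97M-V/def2-TZVP.

B: Then the guesses, one at a time. The barrier?

A: On the height: the blind forecast of 52.0 kcal/mol for the barrier in electronic energy above the minimum at the reactant end of the path at ωB97M-V/def2-TZVP//B3LYP-D3(BJ)/def2-SVP in the gas phase came out 14.1 kcal/mol too low.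

B: The carbon-carbon bond?

A: On its length: the blind forecast of 2.05 Å for C5-C2 at the transition state came out 0.34 Å too long.

B: The bond from the carboxyl carbon to oxygen?

A: On that length: the forecast of 1.85 Å for C9-O7 came out 0.25 Å too short.

B: And the place of the saddle point?

A: On that point: the blind forecast that the transition state would be late does not hold: the saddle point is central.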